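In `[H]/N=[C:2](/[N:6]=[C:8]=N)[O:5]C>>[H]/N=[C:8](\[N:6]=[C:2]=N)[O:5]C`, which bonds have to be made and broken, and how high is the barrier? What changes in this step is this: a carbon-oxygen bond forms, a carbon-oxygen bond breaks, a carbon-nitrogen single bond becomes a double bond and a carbon-nitrogen double bond becomes a single bond; the class of this step holds steps that start from one molecule, taken from a public data set and computed anew, that share one pattern of such changes with it. The class takes in which changing bonds share an atom and leaves out all else in a structure; in size the members go up to 9 non-hydrogen atoms.

O5-C8 has to form and C2-O5 has to break. The reactant is an open chain. C2 bears a double bond to a nitrogen that carries one hydrogen, a single bond to O5 and a single bond to N6. O5 carries the methyl group and stands three bonds from C8 along the chain. N6 carries no hydrogen; it is joined to C2 by its single bond and to C8 by a double bond. C8 is the central carbon of a carbodiimide unit, with double bonds to N6 and to a terminal nitrogen that carries one hydrogen. In the step, N6-C8 drops to a single bond and C2-N6 rises to a double bond. At the saddle point the reacting atoms C2, N6, C8 and O5 form a ring of four atoms. New in the product are O5-C8 and the double bond C2-N6: C8 now bears O5, N6 and its terminal nitrogen, and C2 is the central carbon of the carbodiimide unit.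

The two barriers are taken from the minimum at the reactant end of the path; one level serves throughout, B3LYP-D3(BJ)/def2-SVP in the gas phase, for geometries and harmonic frequencies too; in this class one molecule passes through the saddle point. To the electronic barrier is added the change in zero-point energy, the energy that a molecule's vibrations keep even at absolute zero. A correction of -1.5 kcal/mol leads from this step's barrier of 38.5 kcal/mol in electronic energy to 37.0 kcal/mol with zero-point energy. Four in five of 66 counted steps of the class show a correction from -2.8 kcal/mol to -1.3 kcal/mol, median -2.2 kcal/mol; this step's correction lies inside that range. A margin of 0.9 kcal/mol around the electronic barrier less 2.2 kcal/mol took in at least four in five of these steps: keep it for a further step. The rule's answer for this step is 36.3 kcal/mol, the calculated barrier 37.0 kcal/mol; they part by 0.7 kcal/mol: inside the margin.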